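Which groups sit on the reacting atoms? In `c1ccc(-[c:6]2o[cH:1][cH:8][cH:7]2)cc1.FC(F)C[CH:9]=[O:3]>>FC(F)C[C@H:9]1[C@:6]2(c3ccccc3)O[C@@H:1]([CH:8]=[CH:7]2)[O:3]1` the furan ring carries a phenyl group on C6, and C1, the other carbon beside the ring oxygen, bears a hydrogen. The aldehyde partner offers C9 and O3, and C9 carries a hydrogen and a methylene group that leads on to a difluoromethyl group.

Which bonds must change? Two bonds form, C6-C9 and C1-O3. C9-O3 drops to a single bond, C6-C7 and C8-C1 drop to single bonds, and C7-C8 rises to a double bond. The step drawn here, read from left to right, is a hetero-Diels-Alder reaction of a diene with a heterodienophile. At the transition state the reacting atoms form a ring of six atoms, and the path is endo.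

How high should the climb be, judged from the structures alone? The forecaster reasoned that the furan ring would pay for the stabilization it gives up as a diene. It argued that a carbonyl group with no acid to polarize it would be a poor partner. The forecaster thought that the new sigma bonds would repay the lost carbon-oxygen pi bond in part. It expected the phenyl group to lose its conjugation with the ring at a saturated C6, and that loss should raise both barrier and product energy. It judged that the fluorines would make C9 a little more electrophilic. The forecaster concluded that the barrier would be high and that the product would lie slightly below the reactants.

What does the calculation say about the climb? For what comes now, unless the sentence names something else, read every energy as electronic energy at ωB97M-V/def2-TZVP on geometries from B3LYP-D3(BJ)/def2-SVP in the gas phase and every barrier as measured from the separated molecules. The saddle point gives a barrier that comes to 23.6 kcal/mol above the separated molecules, in electronic energy at ωB97M-V/def2-TZVP//B3LYP-D3(BJ)/def2-SVP in the gas phase. The blind forecast of 31.0 kcal/mol for the barrier in electronic energy above the separated molecules at ωB97M-V/def2-TZVP//B3LYP-D3(BJ)/def2-SVP in the gas phase lies 7.4 kcal/mol over the calculated value.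

From where else can the climb be counted? The complex of the two partners is a minimum at the reactant end of the path, and it offers a second zero. From that minimum the calculation arrives at a barrier that comes to 30.4 kcal/mol above the complex of the two partners, in electronic energy at ωB97M-V/def2-TZVP//B3LYP-D3(BJ)/def2-SVP in the gas phase. How far apart do the two zeros lie? Counted from the complex of the two partners the barrier in electronic energy at B3LYP-D3(BJ)/def2-SVP in the gas phase is 9.3 kcal/mol higher than counted from the separated molecules. The depth of the complex is no sharp number here: in a double-zeta basis close partners borrow each other's basis functions, and that lowers both the complex and the transition state by a few kcal/mol against the separated molecules.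

Is the number tied to the method? Level after level on the same structures (the saddle point and the minima on both sides, from B3LYP-D3(BJ)/def2-SVP), the barrier in electronic energy above the separated molecules in the gas phase reads 22.2 kcal/mol at B3LYP-D3(BJ)/def2-SVP, 25.4 kcal/mol at M06-2X/def2-TZVP, 24.4 kcal/mol at ωB97X-D/6-311+G(d,p) and 23.6 kcal/mol at ωB97M-V/def2-TZVP. Taken one at a time, from B3LYP-D3(BJ)/def2-SVP to M06-2X/def2-TZVP//B3LYP-D3(BJ)/def2-SVP the barrier, counted from the separated molecules, rises by 3.2 kcal/mol; both barriers are in electronic energy in the gas phase. In the same way, from B3LYP-D3(BJ)/def2-SVP to ωB97X-D/6-311+G(d,p)//B3LYP-D3(BJ)/def2-SVP the barrier, counted from the separated molecules, rises by 2.2 kcal/mol; both barriers are in electronic energy in the gas phase.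

What does a surrounding medium do to the barrier? Two continuum models stand for each of two media. At B3LYP-D3(BJ)/def2-SVP, in electronic energy, a conductor-like polarizable continuum model of toluene in place of the gas phase raises the barrier, counted from the separated molecules, by 1.5 kcal/mol. With the other model of that medium, at B3LYP-D3(BJ)/def2-SVP, in electronic energy, the SMD (solvation model based on density) continuum model of toluene in place of the gas phase raises the barrier, counted from the separated molecules, by 2.0 kcal/mol. At B3LYP-D3(BJ)/def2-SVP, in electronic energy, a conductor-like polarizable continuum model of acetonitrile in place of the gas phase raises the barrier, counted from the separated molecules, by 2.9 kcal/mol. With the other model here too, at B3LYP-D3(BJ)/def2-SVP, in electronic energy, the SMD (solvation model based on density) continuum model of acetonitrile in place of the gas phase raises the barrier, counted from the separated molecules, by 3.2 kcal/mol.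

Where does the step lead? The calculation settles on a 2.6 kcal/mol reaction energy between the separate, relaxed molecules of the two sides, in electronic energy at ωB97M-V/def2-TZVP//B3LYP-D3(BJ)/def2-SVP in the gas phase. The blind forecast of -3.0 kcal/mol for the reaction energy in electronic energy between the separate, relaxed molecules of the two sides at ωB97M-V/def2-TZVP//B3LYP-D3(BJ)/def2-SVP in the gas phase lies 5.6 kcal/mol under the calculated value. The path shows a 9.3 kcal/mol reaction energy between the minima at the two ends of the path, in electronic energy at ωB97M-V/def2-TZVP//B3LYP-D3(BJ)/def2-SVP in the gas phase. The geometry's own method has a 16.5 kcal/mol reaction energy between the minima at the two ends of the path, in electronic energy at B3LYP-D3(BJ)/def2-SVP in the gas phase.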